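How high is the barrier of this step? I turn to the drawing.

`[Rh+2:3]<-1<-2<-3<-4(<-[n:1]5c([NH:7]c6ccc(cc6)F)nc(O)c(C#N)c5-c5[cH:5]cc(C)cc5)(<-[cH]5[cH]4[cH]1[cH]2[cH-]35)[O:4]C(C)=[O:2]>>[Rh+2:3]<-1<-2<-3<-45(<-[O:4]=C(C)[OH:2])(<-[n:1]6c(nc(O)c(c6-c6[c:5]5cc(cc6)C)C#N)[NH:7]c5ccc(cc5)F)<-[cH]5[cH]1[cH]2[cH]4[cH-]53`

An arrow in the drawing marks a ligand atom that lends electrons to the metal, and arrows from neighbouring carbons stand together for one side-on hold. What happens here is a carbon-hydrogen cleavage at rhodium in which a bound carboxylate takes the hydrogen. Which atom takes H5? By the drawing, Rh3-C5 and H5-O2 form, and C5-H5 breaks. Now the metal. In the starting complex Rh3 bears cyclopentadienyl and acetate. Rh3 also holds N1 of the pyrimidine ring. That ring carries a cyano group, a hydroxyl group and an anilino group with a fluorine on its benzene ring. The anilino nitrogen holds H7. An aryl ring on the pyrimidine carries C5 and a methyl group. At the start C5 is within reach of Rh3, a contact that is not drawn. After the step a ring runs through Rh3, N1 and C5. Acetic acid sits on Rh3 through O4, and O2 holds the former H5. A neural network potential named OrbMol v2 supplied the geometries and energies.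

The forecaster saw the drawing, the type of step and a note on the start, and no number. It reasoned that the small, unsubstituted cyclopentadienyl ring left the metal open and that the net positive charge kept Rh3 strongly electrophilic. With N1 already bound, O2 free as the internal base and C5 already touching Rh3, it took the costly steps of opening the chelate and bringing the arene to the metal as paid, and it judged the remaining barrier modest, just the shift of H5 from C5 to O2. It thought the barrier would rise slightly, since H7 probably held on to the acetate and had to reorganise as O2 turned towards H5, and the biaryl had to flatten towards the metallacycle, although the electron-poor pyrimidine made H5 somewhat more acidic. It weighed the strong metal-aryl bond and the closed chelate against the cost of turning an anionic acetate into a weaker neutral acetic acid, and it called the step slightly downhill. It pictured a fairly central saddle point, with the bond from Rh3 to C5 nearly formed and C5-H5 substantially stretched.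

I open the calculation. OrbMol v2 approximates ωB97M-V/def2-TZVPD; a small network taught at this level on like steps corrected its electronic energies. The system bears a single positive charge, with no counterion. The start is the form with one arm of the carboxylate free, and the cost of reaching it from the chelate is not counted. The electronic energies hold no zero-point energy, while a hydrogen moves in this step. The measure is gas-phase electronic energy, from the starting minimum. I read a climb of 10.0 kcal/mol to the saddle point. The barrier rests on one initial conformer. On the barrier the forecaster offered 10.5 kcal/mol, which is 0.5 kcal/mol too high. The end minimum sits behind a return barrier of 19.0 kcal/mol. The second minimum sits 9.0 kcal/mol below the first. The guess of -3.0 kcal/mol for end minus start came out 6.0 kcal/mol too high.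

Now I follow the atoms. C5-H5 goes from 1.08 Å before the step to 1.31 Å at the transition state. For C5-H5 at the saddle point the guess stood at 1.33 Å, 0.02 Å too long. Rh3-C5 moves from 2.48 Å through 2.18 Å in the transition state to 2.02 Å. On Rh3-C5 in the transition structure the forecaster offered 2.19 Å, which is 0.01 Å too long. H5-O2 moves from 1.35 Å at the saddle point to 0.98 Å after the step. The angle C5-H5-O2 measures 168° at the saddle point. I check the acetate oxygen and the chelate too. Rh3-O4 passes from 2.04 Å through 2.08 Å at the saddle to 2.14 Å. At the saddle point the angle N1-Rh3-C5 is 77°, after the step 78°. One contact remains, from the anilino group to the acetate. H7···O4 measures 2.1 Å in the transition structure, against 2.0 Å before the step and 2.5 Å after the step.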